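The 2-furyl member: `CC(C)/[CH:9]=[S+:6]/[O-:8].C[C:3](c1ccco1)=[CH2:5]>>CC(C)[C@H:9]1[S:6][O:8][CH2:5][C@:3]1(C)c1ccco1`. The cyclopropyl member: `CC(C)/[CH:9]=[S+:6]/[O-:8].C[C:3](C1CC1)=[CH2:5]>>CC(C)[C@@H:9]1[S:6][O:8][CH2:5][C@@:3]1(C)C1CC1`. As drawn, from left to right, either reaction is a 1,3-dipolar cycloaddition of a sulfine (a thiocarbonyl oxide) to an alkene.

The single change between the two structures is the group on C3: a 2-furyl group in the 2-furyl member, a cyclopropyl group in the cyclopropyl member. Every other atom is the same in both. The 2-furyl group is a five-membered ring holding one oxygen; the cyclopropyl group is a three-membered ring of carbons. Now the shared parts. The sulfine is the chain C9, S6, O8: C9 carries an isopropyl group and one hydrogen and is double-bonded to S6, which has the formal plus charge, while O8 has the formal minus charge. The alkene is C3 double-bonded to C5, a methylene end, and C3 also carries a methyl group beside the changed group. Two bonds form: C9-C3 and O8-C5. C9-S6 drops to a single bond, and C3-C5 drops to a single bond as well. No drawn bond breaks. Worth remembering: the changed group sits right on C3, an atom that gains a bond. Each product is a neutral saturated ring running S6, O8, C5, C3, C9 and back to S6, with the methyl group and the changed group both on C3.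

The geometries come from B3LYP-D3(BJ)/def2-SVP for both levels; which barrier is the lower is said only for gaps over 1.0 kcal/mol; the kind of energy and the medium stay the same throughout: electronic energy, in the gas phase; a barrier means, for both members, the height above the separated molecules. The 2-furyl member comes to a barrier of 21.8 kcal/mol at B3LYP/def2-SVP, the cyclopropyl member to one of 23.6 kcal/mol; the 2-furyl member's is the lower by 1.8 kcal/mol. The 2-furyl member's barrier stands at 9.5 kcal/mol and the cyclopropyl member's at 11.8 kcal/mol at B3LYP-D3(BJ)/def2-SVP, a gap of 2.3 kcal/mol with the 2-furyl member as the lower. Going from B3LYP/def2-SVP to B3LYP-D3(BJ)/def2-SVP, the barrier of the 2-furyl member moves by -12.3 kcal/mol, that of the cyclopropyl member by -11.8 kcal/mol; the gap between the two, counted as the cyclopropyl member's barrier less the 2-furyl member's, changes from +1.8 kcal/mol to +2.3 kcal/mol, by 0.5 kcal/mol. Taking the counted pairs of the class together, 436 pairs of 356 reactions, 10.2 kcal/mol is the median size of a barrier's move and 0.6 kcal/mol that of a gap's; eight of ten gaps move by 1.1 kcal/mol or less; of the 280 pairs whose gap is called at B3LYP/def2-SVP, the order is kept at B3LYP-D3(BJ)/def2-SVP by 250, turned round by none and too close to call for 30; this pair is among those counted. With a further pair of the class in view, take the gap at B3LYP/def2-SVP as the estimate of the gap at B3LYP-D3(BJ)/def2-SVP, usually to within 1.1 kcal/mol; a barrier by itself moves by 10.2 kcal/mol in the median, at least twice as far as a gap (0.6 kcal/mol); the 1.1 kcal/mol comes from the spread of the gaps' moves and holds nothing of the error of either level. Here the gap moves by 0.5 kcal/mol and so lies within the 1.1 kcal/mol that eight of ten keep; the order of the two holds, with the 2-furyl member the lower at B3LYP/def2-SVP as at B3LYP-D3(BJ)/def2-SVP.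

How often such an estimate holds was counted on some computed cases of the class; for further cases it may hold less often.

A basis as small as def2-SVP describes oxidised sulfur poorly. On the same geometries the more reliable ωB97M-V/def2-TZVP gives barriers of 21.5 kcal/mol for the 2-furyl member and 23.5 kcal/mol for the cyclopropyl member.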